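The bonds to be made and broken are labelled on the atoms of `O=[CH:2][O:6][C:5](=O)[CH:4]=O>>O=[C:5]=[O:6].O=[CH:2][CH:4]=O`. This step is classed by the bonds that change in it: a carbon-carbon bond forms, a carbon-carbon bond breaks, a carbon-oxygen bond breaks and a carbon-oxygen single bond becomes a double bond; the other members are steps that start from one molecule, taken from two public data sets and computed anew, that share this pattern. For the class it counts which bonds change and which of them share an atom, nothing else in the molecule; no member has more than 10 non-hydrogen atoms. The starting material is a mixed anhydride: one oxygen, O6, bridges two carbonyl carbons, C2 and C5. C2 is a formyl carbon, carrying one hydrogen and a doubly bound oxygen besides O6. C5 carries its own doubly bound oxygen and is joined by a single bond to C4. C4 is an aldehyde carbon, with one hydrogen and a doubly bound oxygen of its own. Read along the chain, the reacting atoms run C2, O6, C5, C4. The one bond to make is C2-C4, between the two ends of that chain. The two bonds to break are C5-C4 and C2-O6, the outer links of the chain. The middle link, C5-O6, rises to a double bond. At the saddle point the reacting atoms form a ring of four atoms. Two molecules come out. One is carbon dioxide, where C5 now bears two doubly bound oxygens, O6 among them. The other is glyoxal, where C2 and C4 each bear one hydrogen and one doubly bound oxygen and are held to each other by the new bond. Counted from the minimum at the reactant end of the path: electronic energies, gas phase, geometries from B3LYP-D3(BJ)/def2-SVP throughout. This step's barrier is 59.4 kcal/mol at B3LYP-D3(BJ)/def2-SVP and 61.2 kcal/mol at ωB97M-V/def2-TZVP: it moves by +1.8 kcal/mol. The class's own record, 107 steps computed alike: a median move of +3.0 kcal/mol, eight of ten from +0.7 kcal/mol to +5.0 kcal/mol: this step lies inside that span. The barrier at ωB97M-V/def2-TZVP of a next step computed alike is estimated by its barrier at B3LYP-D3(BJ)/def2-SVP with the class's median added, give or take 2.3 kcal/mol: of the steps counted, eight of ten or more bear that out. Left as it stands, this step's 59.4 kcal/mol at B3LYP-D3(BJ)/def2-SVP lies 1.8 kcal/mol from its barrier at ωB97M-V/def2-TZVP; the class's median added gives a sum of 62.4 kcal/mol, 1.2 kcal/mol away: within the allowance. This step is one of the 107 steps counted.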